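Read from the drawing, the bromo member is `Br[C:4]([CH:7]=[CH2:1])=[CH2:3].CC/[CH:2]=[N:9]/C>>CC[C@@H:2]1[CH2:3][C:4](Br)=[CH:7][CH2:1][N:9]1C`. The trifluoromethyl member is `FC(F)(F)[C:4]([CH:7]=[CH2:1])=[CH2:3].CC/[CH:2]=[N:9]/C>>CC[C@@H:2]1[CH2:3][C:4](C(F)(F)F)=[CH:7][CH2:1][N:9]1C`. In the imine of both members, C2 bears an ethyl group and N9 a methyl group. The diene ends are C3 and C1, joined through C4 and C7. C3-C2 forms at one end and C1-N9 forms at the other, so a six-membered ring closes in the product. In the drawn product, C4-C7 rises to a double bond, while C3-C4 and C7-C1 drop to single bonds, and C2-N9 drops to a single bond. The one change between the members is the group on C4: bromine in one, the trifluoromethyl group in the other. That group sits next to C3, an atom that gains a bond to C2.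

From these structures alone, the forecaster pictured C3 as the nucleophilic end of the diene and C2 as the electrophilic end. The forecaster reasoned that the electron density at C3 would matter most. It thought that bromine would give density back through its lone pairs and keep C3 reasonably nucleophilic. It expected the trifluoromethyl group to withdraw density with nothing given back. That group should also lower the diene orbital that must interact with the imine. It expected that group to stand in the way of C2 and its ethyl group as well. The forecaster concluded that the bromo member would have the lower barrier and fixed a figure for the gap.

Unless the sentence names something else, read every energy as electronic energy at ωB97M-V/def2-TZVP on geometries from B3LYP-D3(BJ)/def2-SVP in the gas phase and every barrier as measured from the separated molecules. The blind forecast that the bromo member would have the lower barrier does not hold: the barrier in electronic energy above the separated molecules at ωB97M-V/def2-TZVP//B3LYP-D3(BJ)/def2-SVP in the gas phase for the trifluoromethyl member, 21.6 kcal/mol, is lower than that for the bromo member, 22.7 kcal/mol. As for the margin, the blind forecast of 2.5 kcal/mol for the gap by which the bromo member would lie below the other, both barriers taken in electronic energy above the separated molecules at ωB97M-V/def2-TZVP//B3LYP-D3(BJ)/def2-SVP in the gas phase, came out 3.6 kcal/mol too large. Stated from one member to the other, the barrier in electronic energy above the separated molecules at ωB97M-V/def2-TZVP//B3LYP-D3(BJ)/def2-SVP in the gas phase of the trifluoromethyl member lies 1.1 kcal/mol below that of the bromo member.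

Both transition states are exo, with a ring of six reacting atoms, and they can now be read bond by bond. Bond orders are Wiberg bond orders in the IAO basis, at B3LYP-D3(BJ)/def2-SVP. C4 is bonded to C3. The bond to ask about next is C3-C2. C3-C2 at the transition state of the trifluoromethyl member, 2.55 Å, is longer than that bond at the transition state of the bromo member, 2.51 Å. C1-N9 is the other new bond, at the end of the diene reached through C7. The two members are about the same in the C1-N9 distance, the share of its change in bond order that C3-C2 has made and the share of its change in bond order that C1-N9 has made, all at the transition state.

Within each member, the two new bonds can also be set against each other. C1-N9 is further along than C3-C2 at the transition state of the bromo member, and at the transition state of the trifluoromethyl member, C1-N9 is further along than C3-C2. As for the position along the path, the transition state is early in both members.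

Where the step ends is the remaining question. The reaction energy in electronic energy between the separate, relaxed molecules of the two sides at ωB97M-V/def2-TZVP//B3LYP-D3(BJ)/def2-SVP in the gas phase for the bromo member, -34.0 kcal/mol, is higher than that for the trifluoromethyl member, -36.0 kcal/mol. The comparison closes with a second pair of barriers: the barrier in electronic energy above the separated molecules at B3LYP-D3(BJ)/def2-SVP in the gas phase for the trifluoromethyl member, 15.4 kcal/mol, is lower than that for the bromo member, 16.9 kcal/mol.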